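`CO[C:6](=[CH2:2])[N-:3][N+:7]#[C:5]c1ccccc1`

What does one group on C6 do to this ring closure? I take the methoxy member as drawn: `CO[C:6](=[CH2:2])[N-:3][N+:7]#[C:5]c1ccccc1>>CO[C:6]1=[N:3][N:7]=[C:5](c2ccccc2)[CH2:2]1`. I set the 3-pyridyl member beside it: `c1ccc([C:5]#[N+:7][N-:3][C:6](c2cccnc2)=[CH2:2])cc1>>c1ccc([C:5]2=[N:7][N:3]=[C:6](c3cccnc3)[CH2:2]2)cc1`. Everything else is identical: a phenyl group on C5, a methylene end at C2, and the chain C5, N7, N3, C6, C2 between them. Each product is a five-membered ring.

I read the bonds now. C5-C2 forms and closes the ring. C6-C2 drops to a single bond. N3-C6 rises to a double bond, and C5-N7 drops from a triple to a double bond. The varied group sits on C6, then, and that atom carries two of the changing bonds. The new bond lands on its neighbour, C2. I commit to this placing: the change stands directly on a reacting atom.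

Three questions are open. Does the barrier move? Does the new bond look different at the transition state? What happens at C2, next to the group?

I need the convention now: energies are given in electronic energy at ωB97M-V/def2-TZVP//B3LYP-D3(BJ)/def2-SVP in the gas phase, unless something else is named, and a barrier is counted from the reactant at its lowest located minimum. In the calculation, going from the 3-pyridyl member to the methoxy member lowers the barrier in electronic energy above the reactant at its lowest located minimum at ωB97M-V/def2-TZVP//B3LYP-D3(BJ)/def2-SVP in the gas phase by 2.0 kcal/mol, from 12.8 kcal/mol to 10.8 kcal/mol. I keep the second pair of barriers beside it: the barrier in electronic energy above the reactant at its lowest located minimum at B3LYP-D3(BJ)/def2-SVP in the gas phase for the 3-pyridyl member, 16.0 kcal/mol, is higher than that for the methoxy member, 13.4 kcal/mol.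

Now I open the two transition states. The charges are IAO charges and the bond orders are of Wiberg's kind, in the IAO basis, at B3LYP-D3(BJ)/def2-SVP. The transition state is early in both members.

I start at the new bond, C5-C2, the one that closes the ring. The two members are about the same in the share of its change in bond order that C5-C2 has made and the charge on C5, all at the transition state. I leave that bond there.

Where does each step end? The reaction energy in electronic energy between the separate, relaxed molecules of the two sides at ωB97M-V/def2-TZVP//B3LYP-D3(BJ)/def2-SVP in the gas phase for the methoxy member, -56.6 kcal/mol, is lower than that for the 3-pyridyl member, -52.4 kcal/mol.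

Back to the saddle point, then, and to the atom I flagged. C2 is bonded to C6, the carbon that carries the group. What charge does C2 hold in each member? The charge on C2 at the transition state of the 3-pyridyl member, -0.38 e, is more positive than that at the transition state of the methoxy member, -0.43 e.

Does the charge on C2 at the transition state go along with the barrier here?

In this pair the lower barrier in electronic energy above the reactant at its lowest located minimum at ωB97M-V/def2-TZVP//B3LYP-D3(BJ)/def2-SVP in the gas phase goes with the more negative charge on C2 at the transition state.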